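Look at the two ends of this chain and at what sits between them: `Fc1ccc([C:4](=[CH:1]/[CH:11]=[CH2:5])/[CH:9]=[CH:10]\[CH3:6])cc1>>Fc1ccc([C:4](/[CH:1]=[CH:11]\[CH3:5])=[CH:9]/[CH:10]=[CH2:6])cc1`. On the left you have an open chain of seven carbons, running C6, C10, C9, C4, C1, C11, C5, with a methyl group at C6, a methylene end at C5, and a para-fluorophenyl group on C4, the carbon at the centre of the chain. As drawn, from left to right, this step is a [1,7]-sigmatropic hydrogen shift.

What does the chain hold in the reactant? Three double bonds, C11-C5, C4-C1 and C10-C9, alternate with the single bonds C1-C11, C9-C4 and C6-C10. C6 carries three hydrogens, and one of them is H6, the atom that shifts. C5 carries two hydrogens. C10 and C11, the neighbours of the two end carbons, carry one hydrogen each, as do C9 and C1, which flank C4. C4 carries no hydrogen, only the fluorophenyl group, and no bond of that ring changes.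

Which bonds change, then? The C6-H6 bond breaks and the H6-C5 bond forms, so the hydrogen passes from one end of the chain to the other. Everything else is a change of order along the chain. C11-C5, C4-C1 and C10-C9 each drop to a single bond, while C1-C11, C9-C4 and C6-C10 each rise to a double bond.

And what is new in the product? C5 is now the methyl group, C6 is the methylene end, and C4 keeps its fluorophenyl group, with its double bond now to C9. Take away the labels and the product is the same compound as the reactant.

Both barriers are electronic energies in the gas phase, counted from the reactant at its lowest located minimum, on geometries from B3LYP-D3(BJ)/def2-SVP. 21.6 kcal/mol at B3LYP/def2-SVP, 20.7 kcal/mol at B3LYP-D3(BJ)/def2-SVP: this step's barrier moves by -0.9 kcal/mol between the two. Of its class 210 steps are computed alike: for them that move has a median of -2.5 kcal/mol, and eight of ten lie between -4.8 kcal/mol and -1.0 kcal/mol: this step lies over the upper end of that span. A next step of this class computed alike: its barrier at B3LYP/def2-SVP plus the class's median, give or take 2.3 kcal/mol, is what to expect at B3LYP-D3(BJ)/def2-SVP: it held in eight of ten or more of these steps. For this step the sum is 19.1 kcal/mol and the barrier at B3LYP-D3(BJ)/def2-SVP 20.7 kcal/mol: 1.6 kcal/mol apart, within the allowance; that allowance is the span's longer side: a step can lie beyond the nearer end of the span and within the allowance; with nothing added the two barriers lie 0.9 kcal/mol apart; this step is itself among the 210 steps counted.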